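The question: which bonds change in `COC(=O)[C@:6]12[C@](C)(C(C)=O)C[C@H:9]([CH:8]=[N:2]1)[N:5]=[N:4]2>>COC(=O)[C:6]1=[N:2][CH:8]=[CH:9]C[C@@]1(C)C(C)=O.[N:5]#[N:4]`, and what does its barrier come to? C6 carries the ester group and is bonded to N2, N4 and a quaternary carbon, which bears a methyl group and an acetyl group. C9 carries one hydrogen and is bonded to C8, N5 and a methylene group, and that methylene group links it to the quaternary carbon.

The step drawn here, read from left to right, is a retro-Diels-Alder loss of dinitrogen from the bicyclic adduct of an azine and an alkene.

C6 and C9 are the bridgeheads of `COC(=O)[C@@:6]12[N:2]=[CH:8][C@@H:9](C[C@@]1(C)C(C)=O)[N:5]=[N:4]2`, joined by three bridges of two atoms each: N2 and C8 with the double bond C8-N2, N4 and N5 with the double bond N4-N5, and the quaternary carbon with the methylene group. Any two of these bridges make a six-membered ring with the bridgeheads. Two bonds break, C6-N4 and C9-N5, and this releases N4 and N5 as `[N:5]#[N:4]`, in which N4-N5 is a triple bond. The drawn order changes at C6-N2, which rises to a double bond, at C9-C8, which rises to a double bond, and at C8-N2, which drops to a single bond. New in `COC(=O)[C:6]1=[N:2][CH:8]=[CH:9]C[C@@]1(C)C(C)=O` is a lone six-membered ring with N2 as its nitrogen, in which C6 and C9 each now have three neighbours in place of four.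

Both barriers are electronic energies in the gas phase, counted from the reactant at its lowest located minimum, on geometries from B3LYP-D3(BJ)/def2-SVP. 5.3 kcal/mol at B3LYP/def2-SVP, 6.4 kcal/mol at B3LYP-D3(BJ)/def2-SVP: this step's barrier moves by +1.1 kcal/mol between the two. Of its class 376 steps are computed alike: for them that move has a median of +0.3 kcal/mol, and eight of ten lie between +0.1 kcal/mol and +0.6 kcal/mol: this step lies over the upper end of that span. The class's median move is small, +0.3 kcal/mol, so it is the allowance that counts; the barrier at B3LYP-D3(BJ)/def2-SVP of a next step computed alike is estimated by its barrier at B3LYP/def2-SVP with the class's median added, give or take 0.3 kcal/mol: the sum lay that near in eight of ten or more of the steps counted. If nothing is added, this step's barrier at B3LYP/def2-SVP is 1.1 kcal/mol off the one at B3LYP-D3(BJ)/def2-SVP; once the median is added the distance is 0.8 kcal/mol (the sum: 5.6 kcal/mol): outside the allowance. This step belongs to the 376 steps counted.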